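In `[CH2:8]=[O+:2][O-:9].c1cc([CH:6]=[CH2:3])cs1>>c1cc([C@H:6]2[O:9][O:2][CH2:8][CH2:3]2)cs1`, C8-C3 and O9-C6 are the bonds to be made, but which bonds are broken, and what is each molecule?

As drawn, from left to right, this step is a 1,3-dipolar cycloaddition of a carbonyl oxide to an alkene.

Start with the left side of the drawing. The three-atom molecule is the parent carbonyl oxide: C8 is a methylene carbon double-bonded to O2, O2 carries the positive formal charge, and O9, singly bonded to O2, carries the negative one. Its partner is a thiophene with a vinyl group on a ring carbon one atom removed from sulfur. In that vinyl group, C6 is the carbon attached to the thiophene ring and bears one hydrogen, while C3 is the terminal methylene carbon.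

The right side holds one neutral molecule, a saturated five-membered ring of three carbons and two neighbouring oxygens, with the thiophene ring as its one substituent. Read around that ring, the atoms run C6, O9, O2, C8, C3. The new bond C8-C3 joins two methylene carbons, and the new bond O9-C6 joins the formerly negative oxygen to the carbon bearing the thiophene ring. No bond is lost outright. C8-O2 drops to a single bond, and C3-C6 drops to a single bond. C6 is a stereocentre in the product, drawn as one enantiomer.

One set of geometries, optimised at B3LYP-D3(BJ)/def2-SVP, serves both levels; electronic energies in the gas phase are used throughout; a reaction energy is the difference between the separate, relaxed molecules of the two sides.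

From B3LYP/def2-SVP to B3LYP-D3(BJ)/def2-SVP this step's reaction energy goes from -60.7 kcal/mol to -65.2 kcal/mol; that is a shift of -4.5 kcal/mol.

For this class (241 counted steps), the shift has a median of -5.2 kcal/mol, eight of ten from -6.5 kcal/mol to -4.5 kcal/mol; among those counted, this step lies at the upper end of that span.

Given a further step of the class, its reaction energy at B3LYP/def2-SVP less 5.2 kcal/mol stands for the one at B3LYP-D3(BJ)/def2-SVP, give or take 1.3 kcal/mol, that span's farthest reach from its median; it is the shift's spread that the margin measures: how near either level comes to the true value is another matter.

This step by the rule: -60.7 kcal/mol less 5.2 kcal/mol comes to -65.9 kcal/mol; the calculation at B3LYP-D3(BJ)/def2-SVP has -65.2 kcal/mol, a gap of 0.7 kcal/mol, inside the margin.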